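A: Start with the groups as drawn: `C(=O)(N1CCC([C:3](=O)[O-:6])(Cc2cccc(c2)C(F)(F)F)CC1)OC(C)(C)C.Fc1ccc([CH2:7][Br:4])cc1>>c1c(cc(CC2([C:3](=O)[O:6][CH2:7]c3ccc(cc3)F)CCN(C(=O)OC(C)(C)C)CC2)cc1)C(F)(F)F.[Br-:4]`. In the fluorobenzyl bromide, C7 is a methylene carbon carrying Br4 and an aromatic ring. The fluorine stands para to the ring carbon that holds C7. In the substrate, O6 is the negatively charged oxygen of a carboxylate, and C3 bears O6 and a second oxygen. C3 is attached to a ring carbon that also carries a benzyl group with a meta trifluoromethyl substituent. That ring has six members, and its nitrogen carries a tert-butoxycarbonyl group.

B: Which bonds have to change?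

A: O6-C7 forms and C7-Br4 breaks. Br4 appears as bromide on the product side. What happens here is a substitution of halide by a carboxylate.

B: How long are those two bonds at the transition state?

A: The optimised structure has 2.07 Å for O6-C7 and 2.46 Å for C7-Br4 at the transition state.

B: What are the lengths to set beside them?

A: Beside those stand C7-Br4 measuring 1.98 Å at the reactant end and O6-C7 measuring 1.44 Å at the end of the path.

B: What else describes the reacting bonds at the saddle point? And does C3-O6 take part, though the drawing shows it as a single bond on both sides?

A: Here GFN2-xTB yielded charges and Wiberg bond orders. The saddle point shows O6-C7 with a bond order of 0.28 at the transition state and C7-Br4 with a bond order of 0.50. Beside them stands C3-O6 with a bond order of 1.40.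

B: The negative charge is drawn on O6 in the reactants and on Br4 in the products. Which partner gives electrons?

A: The substrate has given up charge at the transition state, and the fluorobenzyl bromide has taken up charge at the transition state.

B: How high is the climb?

A: For the energies, gas-phase free energy (298 K, 1 atm, low modes after Grimme) is meant, measured from the partners' complex, unless said otherwise. The source of both geometries and energies is the neural network potential OrbMol v2. This step has a barrier of 13.9 kcal/mol. One starting conformer underlies the barrier. The potential mimics ωB97M-V in def2-TZVPD.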